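Which bonds have to be made and broken in `N#CCC1CC[C:1](=[O+:8][O-:6])CC1>>N#CCC1CC[C:1]2(CC1)[O:8][O:6]2`?

As drawn, from left to right, this step is a closure of a carbonyl oxide to a dioxirane.

What is new on the product side? One bond is new: C1-O6 joins the ring carbon to the terminal oxygen. What is gone? The drawing marks no bond as broken outright. C1-O8 drops to a single bond, and the second bond between these two atoms is gone.

What is the molecule on the left? It is neutral overall and carries two formal charges: plus on O8, minus on O6. O6 has no bond to any atom but O8. The carbon ring is six-membered, and C1 is one of its members and bears no hydrogen. A cyanomethyl group stands on the ring carbon directly across from C1.

What is the molecule on the right? It is a spiro compound with no formal charges. Its new ring is three-membered, made of one carbon and two oxygens. C1 is the spiro atom, the one atom that both rings share, and it now has a single bond to each oxygen.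

In this class one molecule becomes another; both reaction energies are taken between the reactant and the product, each at its lowest located minimum, the reactant side's energy being taken off the product side's; a single level serves throughout, B3LYP-D3(BJ)/def2-SVP in the gas phase, for geometries and harmonic frequencies too; ideal gases, 1 atm for each species, 298.15 K: so the free energies are defined; the entropy term is the step's change of entropy times minus the temperature, and entropy that is lost gives that term a plus sign.

A correction of +1.5 kcal/mol leads from this step's reaction energy of -21.4 kcal/mol in electronic energy to -19.9 kcal/mol in free energy.

The number of molecules stays the same, so translation and nearly all rotation carry over: the entropy term alone comes to +1.0 kcal/mol; the remaining +0.5 kcal/mol of the correction comes from zero-point energy and thermal enthalpy.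

Class aside, over 17,607 computed steps in which one molecule becomes another, none larger than 26 non-hydrogen atoms, the corrections have +0.1 kcal/mol as their median, and four in five of them lie from -1.6 kcal/mol to +3.1 kcal/mol; for any such step of a class not counted here the rule by the count of molecules lets the electronic reaction energy stand as the estimate; margin 3.0 kcal/mol.

For the 32 steps counted in this class alone the correction has a median of +1.1 kcal/mol and spans +0.3 kcal/mol to +1.6 kcal/mol in four cases of five; the step told here stands inside that range.

Knowing the class sharpens the estimate: add 1.1 kcal/mol to the electronic reaction energy of a further step to reach the one in free energy, margin 0.8 kcal/mol, the greatest distance from the median inside that range; at least four in five of the counted steps lie within it; it is the correction's spread that the margin measures: how accurate the reaction energy is at this level is another matter; 0.8 kcal/mol on a median correction of 1.1 kcal/mol: more than half: what the class adds for a further step is the direction of the correction more than a number.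

Here the rule by the count of molecules leaves -21.4 kcal/mol as it stands, and the calculation gives -19.9 kcal/mol: a gap of 1.5 kcal/mol, inside that rule's margin of 3.0 kcal/mol.

Worked with the class's median, -21.4 kcal/mol plus 1.1 kcal/mol comes to -20.3 kcal/mol, which lies 0.4 kcal/mol from the computed -19.9 kcal/mol, inside the class's margin of 0.8 kcal/mol; the nearer estimate is the class's.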